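A: What actually happens along this step, `C/[N:4]=[C:8](\C1CC1)[N-:5][N+:2]#[C:1]c1cccc(Cl)c1>>C[n:4]1[c:8](C2CC2)[n:5][n:2][c:1]1-c1cccc(Cl)c1`, when the open chain turns into the ring?

B: Where on the way from open chain to ring does the transition state lie? Let us walk towards that from the drawn structures. As drawn, from left to right, this step is a ring closure of an N-imidoyl nitrile imine to a 4H-1,2,4-triazole.

Start with the atoms that matter. C1 carries the chlorophenyl ring and is drawn triply bonded to N2. N2 bears the formal plus charge, and its neighbour N5 bears the formal minus charge. N5 is joined to C8, which carries the cyclopropyl ring. C8 is drawn doubly bonded to N4, and N4 carries the methyl group. C1 and N4 are the two ends of the chain, linked so far through N2, N5 and C8.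

One bond forms, C1-N4, and no bond is drawn as breaking. The product is drawn with a five-membered ring. The other bonds in that ring change their character: C1-N2 starts as a triple bond, C8-N4 as a double bond and N5-C8 as a single bond. Two questions are open at the saddle point. How long is the new bond there, and what has become of its three neighbours?

The optimised structure has C1-N4 at 2.50 Å at the transition state, and the finished ring has C1-N4 at 1.38 Å at the product end of the path. To put the bonds on one scale: by bond order is meant the Wiberg bond order in the IAO basis, by charge the IAO charge, at B3LYP-D3(BJ)/def2-SVP. How far has the new bond come? C1-N4 has made 11% of its change in bond order at the transition state. Around the chain, the calculation finds C1-N2 with a bond order of 2.19, C8-N4 with a bond order of 1.71 and N5-C8 with a bond order of 1.11. That settles where we began: this is an early transition state.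

What happens to the charges at the two ends of the new bond? On the nitrogen end we have N4 with a charge of -0.37 e at the reactant end of the path and N4 with a charge of -0.35 e at the transition state. On the carbon end we have C1 with a charge of 0.08 e at the reactant end of the path and C1 with a charge of 0.13 e at the transition state.

Now the energies: how high is the climb, and where does the step end? For what comes next, here the level is ωB97M-V/def2-TZVP//B3LYP-D3(BJ)/def2-SVP in the gas phase, energies are told in electronic energy and a barrier is measured from the minimum at the reactant end of the path, save where something else is named. The climb to the transition state comes out as a 3.4 kcal/mol barrier above the minimum at the reactant end of the path, in electronic energy at ωB97M-V/def2-TZVP//B3LYP-D3(BJ)/def2-SVP in the gas phase. The ring closure ends with a -63.9 kcal/mol reaction energy between the minima at the two ends of the path, in electronic energy at ωB97M-V/def2-TZVP//B3LYP-D3(BJ)/def2-SVP in the gas phase.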